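In `CC[C@@H:4](c1ccncc1)[C:6](=O)[CH:8]=[N+:2]=[N-:9]>>CC[C@@H:4](c1ccncc1)[CH:8]=[C:6]=O.[N:2]#[N:9]`, the bond C4-C8 has to be made, and the bonds C4-C6 and C8-N2 have to be broken. The step drawn here, read from left to right, is a Wolff rearrangement. The reactant `CC[C@H:4]([C:6](=O)[CH:8]=[N+:2]=[N-:9])c1ccncc1` is an alpha-diazo ketone. Its reacting carbons stand in a chain, with C4 bonded to C6 and C6 bonded to C8. C4 is a stereocentre and carries a hydrogen, an ethyl group and a pyridine ring, a six-membered ring with one nitrogen, attached through the ring carbon opposite that nitrogen. C6 is the carbonyl carbon: beyond C4 and C8, it bears its oxygen. C8 carries one hydrogen and is drawn with a double bond to N2. N2 carries a formal positive charge and is bonded to the terminal N9, which carries a formal negative charge. Neither the ethyl group nor the pyridine ring takes part in any bond that changes.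

The step gives two molecules. One is dinitrogen, `[N:2]#[N:9]`, in which N2-N9 is a triple bond and N2 has no bond to carbon. The other is the ketene `CC[C@H:4]([CH:8]=[C:6]=O)c1ccncc1`. In it, C4 is bonded to C8 and no longer to C6, and C6-C8 rises to a double bond. C8 now bears C4, its hydrogen and the double bond to C6, while C6 has a double bond to C8 and another to its oxygen. The drawn arrangement at C4 is the same on both sides, with C8 in the place that C6 held.

Both barriers are electronic energies in the gas phase, counted from the reactant at its lowest located minimum, on geometries from B3LYP-D3(BJ)/def2-SVP. From M06-2X/def2-TZVP to ωB97M-V/def2-TZVP this step's barrier goes from 36.9 kcal/mol to 32.6 kcal/mol: by -4.3 kcal/mol. The class's own record, 101 steps computed alike: a median move of -4.0 kcal/mol, eight of ten from -4.3 kcal/mol to -3.7 kcal/mol: this step lies at the lower edge of that span. Add the class's median to a barrier at M06-2X/def2-TZVP: in eight of ten or more of these steps the sum lay within 0.3 kcal/mol of the barrier at ωB97M-V/def2-TZVP; on a next step of the class allow for as much. For this step the sum is 32.9 kcal/mol and the barrier at ωB97M-V/def2-TZVP 32.6 kcal/mol: 0.3 kcal/mol apart, within the allowance; taken as it is, the barrier at M06-2X/def2-TZVP misses that at ωB97M-V/def2-TZVP by 4.3 kcal/mol; this step is one of the 101 steps counted.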